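A: Start from the drawing, `C[Si](C)(C)[C:5]([N:7](C)[CH2:9][CH:8]=[CH2:6])=[CH2:2]`. C5 carries the trimethylsilyl group, the methylene end C2 and the nitrogen N7. N7 also bears a methyl group and the allyl chain that runs from C9 through C8 to C6.

B: And the product?

A: `C[Si](C)(C)/[C:5](=[N:7]\C)[CH2:2][CH2:6][CH:8]=[CH2:9]`. C2-C6 forms and N7-C9 breaks. C5-N7 rises to a double bond and C2-C5 drops to a single bond. In the allyl part, C9-C8 rises to a double bond and C8-C6 drops to a single bond. The reacting atoms form a ring of six atoms at the transition state, a chair.

B: What would one expect for the climb from the structures alone?

A: The forecaster reasoned that the nitrogen pushes electrons into the array and that this would make its bond to the allyl carbon easy to cleave. It reasoned that the methyl group on nitrogen adds to that push. The silyl group was expected neither to block nor to help strongly. The forecaster concluded that the step should run below an all-carbon or an oxygen analogue.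

B: And the balance between the two sides?

A: The forecaster argued that the exchange of bonds would end in a strong carbon-nitrogen double bond, and it thought that the silyl group would hardly shift the balance. It expected the product to lie clearly below the reactant.

B: Then fix the convention.

A: For the energies, what follows is electronic energy at ωB97M-V/def2-TZVP on geometries from B3LYP-D3(BJ)/def2-SVP in the gas phase wherever nothing else is named, with each barrier counted from the reactant at its lowest located minimum. The saddle point stands as a 41.5 kcal/mol barrier in electronic energy above the reactant at its lowest located minimum at ωB97M-V/def2-TZVP//B3LYP-D3(BJ)/def2-SVP in the gas phase.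

B: How did the estimate do on that quantity?

A: The blind forecast of 28.0 kcal/mol for the barrier in electronic energy above the reactant at its lowest located minimum at ωB97M-V/def2-TZVP//B3LYP-D3(BJ)/def2-SVP in the gas phase came out 13.5 kcal/mol too low. On the energy between the two sides, the blind forecast of -13.0 kcal/mol for the reaction energy in electronic energy between the separate, relaxed molecules of the two sides at ωB97M-V/def2-TZVP//B3LYP-D3(BJ)/def2-SVP in the gas phase came out 9.0 kcal/mol too low.

B: Walk through the kinds of energy.

A: With the vibrational ground level included, going from electronic energy to electronic energy with zero-point energy at B3LYP-D3(BJ)/def2-SVP in the gas phase lowers the barrier, counted from the reactant at its lowest located minimum, by 1.4 kcal/mol. Next, going from electronic energy to enthalpy at B3LYP-D3(BJ)/def2-SVP in the gas phase lowers the barrier, counted from the reactant at its lowest located minimum, by 1.8 kcal/mol. The free energy of activation is the free-energy gap between the saddle point and the starting minimum, thermal and entropic terms included. The harmonic treatment yields a 41.2 kcal/mol barrier in free energy (harmonic, 1 atm) above the reactant at its lowest located minimum at ωB97M-V/def2-TZVP//B3LYP-D3(BJ)/def2-SVP in the gas phase.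

B: And the soft vibrations?

A: Treated separately, they leave a 40.7 kcal/mol barrier in free energy (low modes after Grimme, 1 atm) above the reactant at its lowest located minimum at ωB97M-V/def2-TZVP//B3LYP-D3(BJ)/def2-SVP in the gas phase.

B: From where else can one count?

A: The calculation also has a 34.4 kcal/mol barrier in electronic energy above the minimum at the reactant end of the path at ωB97M-V/def2-TZVP//B3LYP-D3(BJ)/def2-SVP in the gas phase.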